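`COc1cccc([N+:2]([C-:1](C)[CH:4]=[CH2:9])=[CH2:3])c1`

A: The one position that varies is the group on N2, and twelve groups are tried there. Nine are aryl rings: 3-methoxyphenyl, 4-bromophenyl, 2-methoxyphenyl, 3-nitrophenyl, 4-acetylphenyl, 4-methylphenyl, 3,5-difluorophenyl, 4-nitrophenyl and 3-cyanophenyl. Three reach N2 through a saturated carbon: (trimethylsilyl)methyl, cyclopentyl and benzyl.

B: Draw me one member before we go on.

A: The 3-methoxyphenyl member runs `COc1cccc([N+:2]([C-:1](C)[CH:4]=[CH2:9])=[CH2:3])c1>>COc1cccc([N:2]2[C:1](C)=[CH:4][CH2:9][CH2:3]2)c1`.

B: Which bonds change as drawn?

A: One bond forms, C3-C9, between the methylene carbon on nitrogen and the terminal carbon of the alkene. N2-C3 drops to a single bond, C4-C9 drops to a single bond, and C1-C4 rises to a double bond. The formal charges on C1 and N2 are gone in the product.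

B: And the ring?

A: The product is a five-membered ring with one nitrogen in it. The other members draw the same change, as in the (trimethylsilyl)methyl reactant `C=C[C-](C)[N+](=C)C[Si](C)(C)C`.

B: Where does the varied group stand relative to the new bond?

A: N2 carries it, and N2 is bonded to both C1 and C3. C3 is one end of the new bond. The group's first atom is therefore two bonds from C3.

B: How do the members sort?

A: By the atom on N2, then by the place of the ring substituent. The 2-methoxyphenyl ring alone has its group at an ortho position. The 3-methoxyphenyl, 3-nitrophenyl, 3-cyanophenyl and 3,5-difluorophenyl rings carry theirs at meta positions. The 4-bromophenyl, 4-acetylphenyl, 4-methylphenyl and 4-nitrophenyl rings carry theirs at the para position. Among the saturated groups, (trimethylsilyl)methyl and benzyl put a methylene on N2, and cyclopentyl puts a ring carbon with one hydrogen there.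

B: Then two questions are open. How high is each barrier, and what else changes from member to member alongside it?

A: Here the level is ωB97M-V/def2-TZVP//B3LYP-D3(BJ)/def2-SVP in the gas phase, energies are told in electronic energy and a barrier is measured from the reactant at its lowest located minimum, save where something else is named. In the calculation, the highest barrier in electronic energy above the reactant at its lowest located minimum at ωB97M-V/def2-TZVP//B3LYP-D3(BJ)/def2-SVP in the gas phase in the series is 11.3 kcal/mol, for the (trimethylsilyl)methyl member. Next to that stands a 10.2 kcal/mol barrier in electronic energy above the reactant at its lowest located minimum at ωB97M-V/def2-TZVP//B3LYP-D3(BJ)/def2-SVP in the gas phase for the 3-methoxyphenyl member.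

B: Take the other members in pairs.

A: Two pairs of rings come first. The barrier in electronic energy above the reactant at its lowest located minimum at ωB97M-V/def2-TZVP//B3LYP-D3(BJ)/def2-SVP in the gas phase for the 4-nitrophenyl member, 9.4 kcal/mol, and that for the 3-cyanophenyl member, 9.5 kcal/mol, are about the same. The barrier in electronic energy above the reactant at its lowest located minimum at ωB97M-V/def2-TZVP//B3LYP-D3(BJ)/def2-SVP in the gas phase for the 2-methoxyphenyl member, 10.2 kcal/mol, and that for the 3-nitrophenyl member, 9.4 kcal/mol, are about the same.

B: And the saturated groups beside the rings?

A: With benzyl, the barrier in electronic energy above the reactant at its lowest located minimum at ωB97M-V/def2-TZVP//B3LYP-D3(BJ)/def2-SVP in the gas phase for the 4-methylphenyl member, 9.8 kcal/mol, is higher than that for the benzyl member, 8.6 kcal/mol. With cyclopentyl, the barrier in electronic energy above the reactant at its lowest located minimum at ωB97M-V/def2-TZVP//B3LYP-D3(BJ)/def2-SVP in the gas phase for the cyclopentyl member, 9.0 kcal/mol, and that for the 4-acetylphenyl member, 9.6 kcal/mol, are about the same.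

B: Two rings are still open.

A: The 4-bromophenyl ring comes out with a 9.6 kcal/mol barrier in electronic energy above the reactant at its lowest located minimum at ωB97M-V/def2-TZVP//B3LYP-D3(BJ)/def2-SVP in the gas phase for the 4-bromophenyl member. The 3,5-difluorophenyl ring shows a 9.0 kcal/mol barrier in electronic energy above the reactant at its lowest located minimum at ωB97M-V/def2-TZVP//B3LYP-D3(BJ)/def2-SVP in the gas phase for the 3,5-difluorophenyl member. Across the members the spread is a range of 2.7 kcal/mol between the lowest and the highest value of the barrier in electronic energy above the reactant at its lowest located minimum at ωB97M-V/def2-TZVP//B3LYP-D3(BJ)/def2-SVP in the gas phase in the series.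

B: How far has the new bond come at the saddle point?

A: Bond orders are Wiberg bond orders in the IAO basis and charges are IAO charges, at B3LYP-D3(BJ)/def2-SVP. The transition state is early in all twelve members. For one saturated group and one ring, C3-C9 has made 30% of its change in bond order at the transition state of the (trimethylsilyl)methyl member, and C3-C9 has made 26% of its change in bond order at the transition state of the 4-nitrophenyl member.

B: Now the reaction energies, group by group.

A: The calculation gives the saturated groups a reaction energy for the (trimethylsilyl)methyl member of -43.5 kcal/mol in electronic energy between the reactant and the product, each at its lowest located minimum at ωB97M-V/def2-TZVP//B3LYP-D3(BJ)/def2-SVP in the gas phase, a reaction energy for the benzyl member of -46.8 kcal/mol in electronic energy between the reactant and the product, each at its lowest located minimum at ωB97M-V/def2-TZVP//B3LYP-D3(BJ)/def2-SVP in the gas phase and a reaction energy for the cyclopentyl member of -47.5 kcal/mol in electronic energy between the reactant and the product, each at its lowest located minimum at ωB97M-V/def2-TZVP//B3LYP-D3(BJ)/def2-SVP in the gas phase. Three para rings have a reaction energy for the 4-methylphenyl member of -46.3 kcal/mol in electronic energy between the reactant and the product, each at its lowest located minimum at ωB97M-V/def2-TZVP//B3LYP-D3(BJ)/def2-SVP in the gas phase, a reaction energy for the 4-bromophenyl member of -47.7 kcal/mol in electronic energy between the reactant and the product, each at its lowest located minimum at ωB97M-V/def2-TZVP//B3LYP-D3(BJ)/def2-SVP in the gas phase and a reaction energy for the 4-acetylphenyl member of -49.1 kcal/mol in electronic energy between the reactant and the product, each at its lowest located minimum at ωB97M-V/def2-TZVP//B3LYP-D3(BJ)/def2-SVP in the gas phase. Three meta rings have a reaction energy for the 3-methoxyphenyl member of -47.1 kcal/mol in electronic energy between the reactant and the product, each at its lowest located minimum at ωB97M-V/def2-TZVP//B3LYP-D3(BJ)/def2-SVP in the gas phase, a reaction energy for the 3-cyanophenyl member of -49.0 kcal/mol in electronic energy between the reactant and the product, each at its lowest located minimum at ωB97M-V/def2-TZVP//B3LYP-D3(BJ)/def2-SVP in the gas phase and a reaction energy for the 3-nitrophenyl member of -49.4 kcal/mol in electronic energy between the reactant and the product, each at its lowest located minimum at ωB97M-V/def2-TZVP//B3LYP-D3(BJ)/def2-SVP in the gas phase. The remaining rings have a reaction energy for the 2-methoxyphenyl member of -45.8 kcal/mol in electronic energy between the reactant and the product, each at its lowest located minimum at ωB97M-V/def2-TZVP//B3LYP-D3(BJ)/def2-SVP in the gas phase, a reaction energy for the 3,5-difluorophenyl member of -50.0 kcal/mol in electronic energy between the reactant and the product, each at its lowest located minimum at ωB97M-V/def2-TZVP//B3LYP-D3(BJ)/def2-SVP in the gas phase and a reaction energy for the 4-nitrophenyl member of -50.7 kcal/mol in electronic energy between the reactant and the product, each at its lowest located minimum at ωB97M-V/def2-TZVP//B3LYP-D3(BJ)/def2-SVP in the gas phase.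

B: Does the reaction energy go along with the barrier here?

A: Among the twelve members, in every pair that differs in both, the lower barrier in electronic energy above the reactant at its lowest located minimum at ωB97M-V/def2-TZVP//B3LYP-D3(BJ)/def2-SVP in the gas phase goes with the lower reaction energy between the reactant and the product, each at its lowest located minimum; in four further pairs the barrier differs though the reaction energy does not.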